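I start with the frontier orbitals of the two molecules in front of me. Partner A is `[CH:9]#[C:7]Br`, which bears C7 and C9, and partner B is `C[B:6](C)[Cl:3]`, which bears Cl3 and B6. Partner A has the HOMO of partner A at -7.4 eV at B3LYP-D3(BJ)/def2-SVP and the LUMO of partner A at 0.0 eV at B3LYP-D3(BJ)/def2-SVP. Partner B has the HOMO of partner B at -7.8 eV at B3LYP-D3(BJ)/def2-SVP and the LUMO of partner B at -0.7 eV at B3LYP-D3(BJ)/def2-SVP. Which pairing of a filled orbital with an empty one lies closer? The gap from the HOMO of partner B to the LUMO of partner A at B3LYP-D3(BJ)/def2-SVP, 7.8 eV, is larger than the gap from the HOMO of partner A to the LUMO of partner B at B3LYP-D3(BJ)/def2-SVP, 6.7 eV. I note that and keep one question open: which partner gives electrons once the two meet?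

Now the drawing. The step as drawn is `Br[C:7]#[CH:9].C[B:6](C)[Cl:3]>>C[B:6](C)/[CH:9]=[C:7](/Br)[Cl:3]`. The step drawn here, read from left to right, is a haloboration of an alkyne, boron and the halogen adding to one side over four centres.

I list the bonds next. C9-B6 forms. C7-Cl3 forms. B6-Cl3 breaks. The carbon-carbon triple bond of partner A becomes a double bond in the product. Next, the neighbours. Bromine sits on C7 and hydrogen sits on C9. Two methyl groups sit on B6 and stay there. So the product carries bromine and chlorine on one carbon and boron on the other.

That leaves me with questions. Does boron reach C9 while chlorine is still held by boron? Does chlorine reach C7 in the same motion? Which bond moves the most at the saddle point?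

I go to the saddle point itself. The optimised structure has C9-B6 at 1.73 Å and C7-Cl3 at 2.54 Å and B6-Cl3 at 1.99 Å at the transition state. For comparison, the starting partner B has a B6-Cl3 distance of 1.79 Å at the reactant end of the path. The product has a C9-B6 distance of 1.57 Å at the product end of the path and a C7-Cl3 distance of 1.73 Å.

Now I need a measure of progress. Bond orders are Wiberg bond orders in the IAO basis and charges are IAO charges, at B3LYP-D3(BJ)/def2-SVP. Which of the two new bonds has come further? At the transition state, C7-Cl3 is less advanced than C9-B6. And the bond that has to break? At the transition state, B6-Cl3 is further along than C7-Cl3. I want figures for each. C9-B6 has covered 60% of the way to its product bond order at the transition state. B6-Cl3 has covered 37% of the way to its product bond order. C7-Cl3 has covered 17% of the way to its product bond order. Where on the path does this point lie? The three forming and breaking bonds have made 38% of their change in bond order on average, and the transition state is early.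

What is moving at this point? The saddle point has a single imaginary frequency of 346i cm-1. Of the stretching of the three forming and breaking bonds in the imaginary mode, C7-Cl3 makes up 69%.

Back to my open question: which partner gives electrons? Partner A has given up 0.30 e of charge at the transition state, and partner B has taken up 0.30 e of charge at the transition state.

Now I turn to energies. Unless something else is named, an energy here is an electronic energy with zero-point energy at ωB97M-V/def2-TZVP on geometries from B3LYP-D3(BJ)/def2-SVP in the gas phase and a barrier is counted from the complex of the two partners. What does it cost to bend each partner into shape? The electronic distortion energy of partner B at B3LYP-D3(BJ)/def2-SVP in the gas phase, 23.8 kcal/mol, is larger than that of partner A, 15.7 kcal/mol. Against that cost stands an electronic interaction energy of -23.7 kcal/mol between the two distorted partners at the transition state at B3LYP-D3(BJ)/def2-SVP in the gas phase.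

How high is the climb? The calculation gives a barrier of 23.1 kcal/mol at ωB97M-V/def2-TZVP//B3LYP-D3(BJ)/def2-SVP in the gas phase, in electronic energy with zero-point energy, above the complex of the two partners. Where does the step end? I close the path with a reaction energy of -11.8 kcal/mol at ωB97M-V/def2-TZVP//B3LYP-D3(BJ)/def2-SVP in the gas phase, in electronic energy with zero-point energy, between the minima at the two ends of the path.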